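The forecaster had the drawn structures, the list of bonds that change, the level, the medium and the question in front of it. It had no number of the calculation: energies, distances and charges of this step lay out of its sight.

The step as drawn is `C=[C:9](C)[CH:8]=O.N[CH:2]=[CH2:6]>>C=[C:9](C)[CH:2](N)[CH2:6][CH:8]=O`. Partner A is `C=[C:9](C)[CH:8]=O`, which bears C8 and C9, and partner B is `[CH2:6]=[CH:2]N`, which bears C2 and C6.

What must happen can be read off the drawing. In partner A, C9 and C8 are joined by a single bond; C9 also carries a methyl group and a methylene end, and C8 is the carbon of the aldehyde group. In partner B, C2 bears the amino group and is double-bonded to the methylene carbon C6. C9-C8 breaks, C8-C6 and C9-C2 form, and C2-C6 drops to a single bond. Formally the aldehyde group moves from C9 to C6, and C9 comes to rest on C2. The reacting atoms C9, C8, C6 and C2 make a ring of four atoms at the transition state.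

How high should such a step be? The forecaster judged this four-centre exchange an unfavourable pericyclic mode. It reasoned that neutral closed-shell molecules would get only moderate help from push and pull.

Which bond should run ahead? The forecaster reasoned that the nitrogen lone pair would push density onto C6. It thought that C8 would act as an electrophilic carbonyl carbon. C8-C6 should therefore be the leading bond, with the nitrogen taking on iminium character. The forecaster expected C9-C8 to loosen and C9 to turn carbanion-like. It mistakenly expected that charge to spread over the methylene end, though a carbanion at C9 would be vinylic, with its lone pair orthogonal to the π bond. C9 should then reach for C2. C9-C2 should be the laggard and still long.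

How would the saddle point look as a whole? The forecaster concluded that C8-C6 mostly formed, C9-C2 just beginning and C9-C8 partly gone would make a central position.

How high is the climb? Energies are given in electronic energy at ωB97M-V/def2-TZVP//B3LYP-D3(BJ)/def2-SVP in the gas phase, unless something else is named, and a barrier is counted from the separated molecules. In the calculation, the barrier in electronic energy above the separated molecules in the gas phase, always with the saddle point and the minima on both sides as optimised at B3LYP-D3(BJ)/def2-SVP, comes to 46.8 kcal/mol at B3LYP-D3(BJ)/def2-SVP, 49.5 kcal/mol at M06-2X/def2-TZVP and 49.7 kcal/mol at ωB97M-V/def2-TZVP. The blind forecast of 47.0 kcal/mol for the barrier in electronic energy above the separated molecules at ωB97M-V/def2-TZVP//B3LYP-D3(BJ)/def2-SVP in the gas phase lies 2.7 kcal/mol under the calculated value.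

What is that energy spent on? Split by partner, the 57.5 kcal/mol of electronic energy to distort partner A, the 30.7 kcal/mol of electronic energy to distort partner B and the electronic interaction energy of -41.4 kcal/mol between them add up to the barrier of 46.8 kcal/mol in electronic energy above the separated molecules at B3LYP-D3(BJ)/def2-SVP in the gas phase.

Which orbitals face each other? Partner B offers the HOMO of partner B at -5.5 eV at B3LYP-D3(BJ)/def2-SVP, and partner A offers the LUMO of partner A at -1.8 eV at B3LYP-D3(BJ)/def2-SVP. Across the other pairing stand the HOMO of partner A at -7.1 eV at B3LYP-D3(BJ)/def2-SVP and the LUMO of partner B at 1.1 eV at B3LYP-D3(BJ)/def2-SVP. The gap from the HOMO of partner A to the LUMO of partner B at B3LYP-D3(BJ)/def2-SVP, 8.2 eV, is larger than the gap from the HOMO of partner B to the LUMO of partner A at B3LYP-D3(BJ)/def2-SVP, 3.7 eV.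

Which way has charge gone between the partners? Charges are IAO charges and bond orders are Wiberg bond orders in the IAO basis, at B3LYP-D3(BJ)/def2-SVP. In the calculation, partner A has taken up 0.42 e of charge at the transition state, and partner B has given up 0.42 e of charge at the transition state.

How long are the new bonds at the saddle point? The optimised structure has a C8-C6 distance of 1.57 Å at the transition state. The forecast of 1.95 Å for C8-C6 is 0.38 Å longer than the calculated value. The other new bond stands at a C9-C2 distance of 2.19 Å. The forecast of 2.30 Å for C9-C2 is 0.11 Å longer than the calculated value and counts as a hit. For the breaking bond C9-C8, the path runs from a C9-C8 distance of 1.50 Å at the reactant end of the path to a C9-C8 distance of 1.83 Å at the transition state.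

What moves in the crossing itself? The optimised structure has a single imaginary frequency of 552i cm-1. Within that motion, C9-C8 makes up 58% of the stretching of the three forming and breaking bonds in the imaginary mode, and C9-C2 makes up 38% of the stretching of the three forming and breaking bonds in the imaginary mode. The remaining share is plain too: C8-C6 makes up 4% of the stretching of the three forming and breaking bonds in the imaginary mode.

How far has each bond come? The optimised structure has a C8-C6 bond order of 0.87 at the transition state and a C9-C2 bond order of 0.30. Beside them stand a C9-C8 bond order of 0.58 and a C2-C6 bond order of 1.06. For the two new bonds, C8-C6 has made 87% of its change in bond order, and C9-C2 has made 31% of its change in bond order. For the breaking bond, C9-C8 has made 43% of its change in bond order. On average the three forming and breaking bonds stand at 53% of their change in bond order. The blind forecast that the transition state would be central holds: the saddle point is central.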